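What can be read off the drawings before anything is computed? The hydrogen member is `O=c1o[cH:2][cH:8][cH:3][c:9]1C(F)(F)F.[CH:4]#[CH:5]>>O=C1O[C@H:2]2[CH:8]=[CH:3][C@:9]1(C(F)(F)F)[CH:4]=[CH:5]2`, and the hydroxymethyl member is `O=c1o[cH:2][cH:8][cH:3][c:9]1C(F)(F)F.OC[C:5]#[CH:4]>>O=C1O[C@H:2]2[CH:8]=[CH:3][C@:9]1(C(F)(F)F)[CH:4]=[C:5]2CO`. In the ring of `O=c1o[cH:2][cH:8][cH:3][c:9]1C(F)(F)F`, C9 carries the trifluoromethyl group and is bonded to the carbonyl carbon, while C2 carries a hydrogen and is bonded to the ring oxygen. Two bonds form, C9-C4 and C2-C5. The one change stands on C5, which bears a hydrogen in `[CH:4]#[CH:5]` and the hydroxymethyl group in `[CH:4]#[C:5]CO`. C5 is therefore itself a reacting atom, and C2-C5 forms at that carbon.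

What should a hydroxymethyl group do in such a place? The forecaster reasoned that the trifluoromethyl group and the lactone would make the ring electron-poor. It thought the group would push weakly and would make the alkyne a somewhat better partner. The forecaster expected only a small penalty from the size of the group at C5. It reasoned that the hydroxyl could reach an oxygen of the ring in the transition state for a weak extra contact. The forecaster expected part of that gain to be offset by a contact that the free alcohol would lose. The forecaster concluded that the hydroxymethyl member would have the lower barrier, and it reasoned that the margin would be modest.

What follows is electronic energy at ωB97M-V/def2-TZVP on geometries from B3LYP-D3(BJ)/def2-SVP in the gas phase wherever nothing else is named, with each barrier counted from the separated molecules. The direction first: the blind forecast that the hydroxymethyl member would have the lower barrier holds: the barrier in electronic energy above the separated molecules at ωB97M-V/def2-TZVP//B3LYP-D3(BJ)/def2-SVP in the gas phase for the hydroxymethyl member, 20.0 kcal/mol, is lower than that for the hydrogen member, 22.2 kcal/mol. The blind forecast of 1.5 kcal/mol for the gap by which the hydroxymethyl member would lie below the other, both barriers taken in electronic energy above the separated molecules at ωB97M-V/def2-TZVP//B3LYP-D3(BJ)/def2-SVP in the gas phase, came out 0.7 kcal/mol too small, which counts as a hit. Set side by side in the calculation, the barrier in electronic energy above the separated molecules at ωB97M-V/def2-TZVP//B3LYP-D3(BJ)/def2-SVP in the gas phase of the hydroxymethyl member lies 2.2 kcal/mol below that of the hydrogen member.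

A gap between two barriers says nothing yet about the bonds at the saddle point, and those have to be looked at one at a time. The bond orders are of Wiberg's kind, in the IAO basis, at B3LYP-D3(BJ)/def2-SVP. How far has C2-C5, the bond at the changed carbon, come in each member, and how far has C9-C4 come? The two members are about the same in the mean share of their change in bond order that the two forming bonds have made, the share of its change in bond order that C9-C4 has made, the share of its change in bond order that C2-C5 has made and the synchronicity, all at the transition state.

Where along the path do the two saddle points stand? The transition state is early in both members. Does either forming bond stand out in the member that carries the new group? At the transition state of the hydroxymethyl member, C2-C5 and C9-C4 are about equally far along.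

That leaves the far end of the path: what do the two products come to, measured from their separate starting molecules? The reaction energy in electronic energy between the separate, relaxed molecules of the two sides at ωB97M-V/def2-TZVP//B3LYP-D3(BJ)/def2-SVP in the gas phase for the hydroxymethyl member, -42.2 kcal/mol, is lower than that for the hydrogen member, -40.6 kcal/mol.

A sceptic will still ask how far the difference in barriers hangs on the level of theory. The barrier in electronic energy above the separated molecules at B3LYP-D3(BJ)/def2-SVP in the gas phase for the hydroxymethyl member, 15.0 kcal/mol, is lower than that for the hydrogen member, 17.9 kcal/mol.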